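`C[N+:1](=[CH2:8])[N-:7]C(=O)c1ccccc1.FC(F)[C:2]#[CH:4]>>C[N:1]1[CH2:8][CH:4]=[C:2](C(F)F)[N:7]1C(=O)c1ccccc1`

`CCC(=O)[N-:7][N+:1](C)=[CH2:8].FC(F)[C:2]#[CH:4]>>CCC(=O)[N:7]1[N:1](C)[CH2:8][CH:4]=[C:2]1C(F)F`

As drawn, from left to right, either reaction is a 1,3-dipolar cycloaddition of an azomethine imine to an alkyne.

The one change: on the carbonyl carbon attached to N7, the phenyl member carries a phenyl group and the ethyl member an ethyl group; every other atom is the same in both. Worth noting for later: that group stands on no reacting atom. N7 gains a bond, the carbonyl carbon next to it gains none, and the phenyl or ethyl group hangs on that carbonyl carbon, two bonds away from N7.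

The azomethine imine in each member is an open chain of three atoms. C8, a methylene end, is double-bonded to N1, which carries a methyl group and the formal positive charge; N1 is bonded to N7, which carries the formal negative charge and the acyl group. The partner, the same in both members, is a terminal alkyne: C4 bears a hydrogen, C2 bears a difluoromethyl group.

Two bonds form in both members: C8-C4 and N7-C2. No bond breaks outright. C8-N1 drops to a single bond, and C4-C2, a triple bond in the alkyne, is a double bond in the product.

Each product is a neutral five-membered ring with two nitrogens side by side. Going round it: N1, C8, C4, C2, N7, with N1 still bearing its methyl group, C2 its difluoromethyl group and N7 its acyl group.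

All barriers here are electronic energies in the gas phase; for either member a barrier is the height above the separated molecules; each structure is the one optimised at B3LYP-D3(BJ)/def2-SVP, whatever the level of its energy; at 1.0 kcal/mol or less a gap counts as too close to call. At B3LYP/def2-SVP one finds a barrier of 13.6 kcal/mol for the phenyl member and of 11.7 kcal/mol for the ethyl member; the ethyl member's is the lower by 1.9 kcal/mol. At B3LYP-D3(BJ)/def2-SVP the barrier is 4.1 kcal/mol for the phenyl member and 3.8 kcal/mol for the ethyl member; with 0.3 kcal/mol between the two, the barriers are too close to call. Going from B3LYP/def2-SVP to B3LYP-D3(BJ)/def2-SVP, the barrier of the phenyl member moves by -9.5 kcal/mol, that of the ethyl member by -7.9 kcal/mol: the gap (the ethyl member's barrier less the phenyl member's) goes from -1.9 kcal/mol to -0.3 kcal/mol and so moves by 1.6 kcal/mol. Taking the counted pairs of the class together, 150 pairs of 171 reactions, a single barrier moves by a median of 8.2 kcal/mol, the gap of a pair by a median of 0.5 kcal/mol, signs left aside; eight of ten gaps stay within 1.1 kcal/mol; the order that is called at B3LYP/def2-SVP, in 103 pairs, stands at B3LYP-D3(BJ)/def2-SVP in 94, is turned round in 1 and is too close to call in 8; this pair is among those counted. As for a further pair of this class, the gap at B3LYP/def2-SVP stands for the gap at B3LYP-D3(BJ)/def2-SVP, give or take 1.1 kcal/mol in eight cases of ten; against a gap's 0.5 kcal/mol, a barrier's own median move is 8.2 kcal/mol: twice as much or more; these numbers are on the change of level alone, not on how true either level is. This pair's gap moves by 1.6 kcal/mol, beyond the allowance of 1.1 kcal/mol; and the order that is called at B3LYP/def2-SVP cannot be called at B3LYP-D3(BJ)/def2-SVP.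

How often such an estimate holds was counted on some computed cases of the class; for further cases it may hold less often.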